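`CC[C:6]#[N+:7][S-:1].COC(=O)[C:3]#[C:9]C(F)(F)F`

Take the bonds to be made and broken between the labelled atoms C6, C9, S1 and C3, and read them from the reaction as drawn: `CC[C:6]#[N+:7][S-:1].COC(=O)[C:3]#[C:9]C(F)(F)F>>CC[c:6]1[n:7][s:1][c:3](C(=O)OC)[c:9]1C(F)(F)F`. The step drawn here, read from left to right, is a 1,3-dipolar cycloaddition of a nitrile sulfide to an alkyne.

Which bonds are new on the right? There are two, C6-C9 and S1-C3. Is any link between two atoms gone? None is: C6-N7 and C9-C3, each drawn as a triple bond on the left, stand as bonds of the new ring on the right.

Now look at what each molecule is. The nitrile sulfide is a chain of three atoms, C6, N7 and S1, with a triple bond from C6 to N7, a formal positive charge on N7 and a formal negative charge on S1. An ethyl group sits on C6. Its partner is an alkyne whose triple bond joins C3 and C9. C3 carries a methyl ester group, bonded through the carbonyl carbon, and C9 carries a trifluoromethyl group.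

What stands on the right? You have one neutral molecule with no formal charges, an isothiazole, whose five-membered ring runs S1, N7, C6, C9, C3 and closes back to S1. Which end of the nitrile sulfide bonds to which alkyne carbon? As drawn, sulfur bonds to the carbon bearing the ester group, and the ethyl-bearing carbon bonds to the carbon bearing the trifluoromethyl group.

The comparison is of electronic energies in the gas phase; a reaction energy is the difference between the separate, relaxed molecules of the two sides; the two levels differ in how the energy is computed, not in the structures: the geometries are those of B3LYP-D3(BJ)/def2-SVP. For this step the calculation gives a reaction energy of -78.1 kcal/mol at B3LYP/def2-SVP and of -87.7 kcal/mol at B3LYP-D3(BJ)/def2-SVP: a shift of -9.6 kcal/mol. Within the class, over 396 counted steps, the median shift is -8.8 kcal/mol, with eight of ten between -10.6 kcal/mol and -7.0 kcal/mol; this step, one of those counted, lies inside that span. Given a further step of the class, the class's rule gives that step's reaction energy at B3LYP-D3(BJ)/def2-SVP as the one at B3LYP/def2-SVP less 8.8 kcal/mol; 1.8 kcal/mol is the margin, that span's farthest reach from its median; what the margin covers is the shift's spread among the counted steps, not the error of either level. Applied to this step, the rule turns -78.1 kcal/mol into -86.9 kcal/mol (less 8.8 kcal/mol); the value computed at B3LYP-D3(BJ)/def2-SVP is -87.7 kcal/mol; the difference, 0.8 kcal/mol, is inside the margin.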